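Student: When this carbon radical and the acrylonitrile react, what does the step look like?

Tutor: Which carbon of the acrylonitrile bonds to the radical centre, and how far apart do the two carbons stand at the saddle point? Let us begin with the structures: `C[C@H]1[C@@]23[C@H](C(=C[C@@H]2C[C:3](C3)C)C(O)=O)CC1.[CH2:2]=[CH:5]C#N>>C1C[C@@H]2[C@]3(C[C@@:3](C[C@H]3C=C2C(=O)O)(C)[CH2:2][CH:5]C#N)[C@@H]1C`

In the substrate, C3 bears no hydrogen. It is the radical centre, and it carries a methyl group and two ring methylene groups. In the acrylonitrile, C2 is the methylene end of the double bond, and C5 bears the cyano group. In the product, C3 is bonded to C2, and C5 carries the unpaired electron next to the cyano group. So C3-C2 forms, nothing breaks, and C2-C5 drops to a single bond.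

The change drawn is an addition of a carbon radical to an alkene that bears an acceptor group.

Two structural questions remain open. How close are C3 and C2 in the transition structure, and how long is C2-C5 there?

The computation shows C3-C2 of length 2.33 Å at the saddle, next to C3-C2 measuring 1.55 Å at the product end. For the alkene bond, the structures show a C2-C5 separation of 1.33 Å at the start of the path, C2-C5 measuring 1.35 Å at the transition state and C2-C5 measuring 1.49 Å at the product end of the path.

Now the energies: what is the barrier, and where does the step finish?

For these numbers, gas-phase free energy (298 K, 1 atm, Grimme's treatment of low modes) is meant, measured from the two partners' complex, unless noted. OrbMol v2 (a neural network potential) produced the energies and geometries.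

The step has a barrier that comes to 7.5 kcal/mol. For the product side there is a -19.4 kcal/mol reaction energy between the two end minima. The barrier is that of a single initial conformer. The potential imitates ωB97M-V in def2-TZVPD.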